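The forecaster saw the two drawn structures, `NN(NC(=O)O)C(=O)O` and `NN1N[C@]1(O)OC(=O)O`, the list of bonds that change, and the method to be used. It saw no energy, no distance and no bond order. Everything else had to be reasoned from the drawings.

What do the drawings say? In the labelled reaction `N[N:7](N[C:5](O)=[O:4])[C:9](=O)O>>N[N:7]1N[C@:5]1(O)[O:4][C:9](=O)O` the nitrogen N7 carries an amino group, a carboxyl group through C9, and a neighbouring nitrogen that leads on to C5. C5 bears a hydroxyl group and the carbonyl oxygen O4. On the product side N7-C5 forms. N7, its neighbouring nitrogen and C5 then make up a ring of three atoms. The carboxyl carbon changes its partner: N7-C9 breaks and C9-O4 forms. C5-O4 drops to a single bond, and C5 ends with four single bonds.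

How high did the forecaster think the climb would be? The forecaster reasoned that the carbonyl character at C5 would be destroyed and that a small ring full of heteroatoms would have to be built. It thought that nothing in the reactant would ease this, since the carboxyl group on N7 would have to give up its conjugation with the nitrogen lone pair. The forecaster argued that the lone pair would be pushed into a carbon already stabilised as an amide. The barrier was therefore expected to lie above that of ordinary acyl transfers.

What did it think of the saddle point? The forecaster expected a product lying above the reactant and concluded that the transition state would be late. The forecaster pictured the ring as largely closed and the old bond from N7 to the carboxyl carbon as stretched past a normal single bond. The new bond from N7 to C5 should, it reasoned, still be longer than a finished single bond, yet shorter than a forming bond at an early saddle point, since it thought the change at C5 would already be advanced.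

Now the geometry of the calculation. The reacting atoms N7, C5, O4 and C9 form a ring of four atoms at the transition state. For the ring-closing bond the optimised saddle point has N7-C5 at 1.49 Å at the transition state, against N7-C5 at 1.43 Å at the product end of the path. The blind forecast of 1.82 Å for N7-C5 at the transition state is 0.33 Å longer than the calculated value.

The next question is the bond that is given up. It starts as N7-C9 at 1.41 Å at the reactant end of the path, and the saddle point shows N7-C9 at 1.84 Å at the transition state. On this distance, the forecast of 2.00 Å for N7-C9 is 0.16 Å longer than the calculated value.

The third bond of the ring of reacting atoms is the one that takes up the carboxyl carbon. The calculation finds C9-O4 at 1.88 Å, and the finished bond is C9-O4 at 1.41 Å at the product end of the path.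

How far has each bond come? A convention is needed here: the charges are IAO charges and the bond orders are of Wiberg's kind, in the IAO basis, at B3LYP-D3(BJ)/def2-SVP. By that measure N7-C5 has covered 82% of the way to its product bond order at the transition state, and C9-O4 has covered 40% of the way to its product bond order. For the breaking bond, N7-C9 has covered 58% of the way to its product bond order. The three forming and breaking bonds have made 60% of their change in bond order on average. As for the place of the saddle point on the path, the blind forecast that the transition state would be late holds: the saddle point is late.

What does the path look like as a whole? The path runs in one stage, and along the path C9-O4 lags behind N7-C5.

What remains is the energy, and for it a second convention: energies are given in electronic energy at M06-2X/def2-TZVP//B3LYP-D3(BJ)/def2-SVP in the gas phase, unless something else is named, and a barrier is counted from the minimum at the reactant end of the path. The two ends of the path are separated by a reaction energy of 44.4 kcal/mol in electronic energy between the minima at the two ends of the path at M06-2X/def2-TZVP//B3LYP-D3(BJ)/def2-SVP in the gas phase. The climb to the saddle point comes out as a barrier of 80.7 kcal/mol in electronic energy above the minimum at the reactant end of the path at M06-2X/def2-TZVP//B3LYP-D3(BJ)/def2-SVP in the gas phase. Set against that number, the blind forecast of 55.0 kcal/mol for the barrier in electronic energy above the minimum at the reactant end of the path at M06-2X/def2-TZVP//B3LYP-D3(BJ)/def2-SVP in the gas phase lies 25.7 kcal/mol under the calculated value.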